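A methyl group on the nitrogen of a four-membered lactam, with the carbonyl carbon bonded directly to that nitrogen: that is the starting point of this step, `O=[C:1]1CC[N:9]1[CH3:5]>>O=[CH:1]CC[N:9]=[CH2:5]`. Steps of two public data sets, computed anew, with the same pattern of forming, breaking and order-changing bonds between the same elements make up its class. The starting molecule, `[CH3:5][N:9]1CC[C:1]1=O`, is neutral, with no formal charge on any atom. C5 is the methyl carbon, and H5 is one of its three hydrogens. N9 is the ring nitrogen and carries three carbons: C5, the carbonyl carbon C1 and a ring methylene group. C1 carries the carbonyl oxygen, N9 and the second ring methylene group. These two methylene groups are bonded to each other and complete the ring between C1 and N9. They bear no labels, and their bonds stay in place through the step, as does the oxygen on C1. C5 and C1 are both bonded to N9 in the lactam, so the hydrogen passes between two carbons that share a neighbour. The C5-H5 bond breaks and the C1-H5 bond forms. The ring bond N9-C1 breaks in the same step, and C5-N9 rises to a double bond. At the saddle point the reacting atoms form a ring of four atoms: C1, N9, C5 and H5. The product, `[CH2:5]=[N:9]CC[CH:1]=O`, is an open chain and an isomer of the lactam. One end is a new aldehyde, with C1 bearing the former H5 beside its oxygen. The other end is a new imine, with N9 double-bonded to C5, which remains as a methylene end with two hydrogens. Counted from the minimum at the reactant end of the path: electronic energies, gas phase, geometries from B3LYP-D3(BJ)/def2-SVP throughout. From M06-2X/def2-TZVP to ωB97M-V/def2-TZVP this step's barrier goes from 83.1 kcal/mol to 82.5 kcal/mol: by -0.6 kcal/mol. That move has a median of -1.1 kcal/mol in its class (86 steps computed alike) and runs from -2.0 kcal/mol to -0.3 kcal/mol in eight of ten: this step lies inside that span. A next step of this class computed alike: its barrier at M06-2X/def2-TZVP plus the class's median, give or take 0.9 kcal/mol, is what to expect at ωB97M-V/def2-TZVP: it held in eight of ten or more of these steps. This step's own sum, 82.0 kcal/mol, misses its barrier at ωB97M-V/def2-TZVP by 0.5 kcal/mol: within the allowance; without the median added the miss is 0.6 kcal/mol; this step is one of the 86 steps counted.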